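The forecaster thought of carbon dioxide at the first sight of `N#C[c:9]1[n:6][n:4](C2CC2)[c:1](=O)[o:5]1>>N#C[C:9]#[N+:6][N-:4]C1CC1.O=[C:1]=[O:5]`: a very stable molecule should pay part of the cost of the step. The step drawn here, read from left to right, is a loss of carbon dioxide from a 1,3,4-oxadiazol-2(3H)-one to a nitrile imine.

What do the structures show? The ring has five atoms: C9, N6, N4, C1 and O5. The cyano group stands on C9 and the cyclopropyl group on N4. The bonds C9-O5 and N4-C1 break. Carbon dioxide, `O=[C:1]=[O:5]`, takes C1 and O5 away from the ring. What stays is `N#C[C:9]#[N+:6][N-:4]C1CC1`, a chain of C9, N6 and N4 with the cyano group and the cyclopropyl group at its two ends.

How hard should the step be? The forecaster reasoned that two sigma bonds would have to break and that a high-energy dipole with formal charges would have to be built. The cyano group on C9 should lower the barrier by conjugation with the developing triple bond. The forecaster concluded that the barrier would be reachable thermally.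

What should the transition state look like? The nitrile imine was expected to lie high in energy. The forecaster reasoned that the new pi systems would form only once the sigma bonds were largely gone. A product-like transition state should result, with both breaking bonds stretched well past their equilibrium lengths. It reasoned that the carbon-oxygen bond would be the more advanced because the cyano-bearing carbon would readily develop its triple-bond character, and that the nitrogen-carbon bond would lag somewhat.

Now to the energies, and how high the climb is. Unless the sentence names something else, read every energy as electronic energy at ωB97M-V/def2-TZVP on geometries from B3LYP-D3(BJ)/def2-SVP in the gas phase and every barrier as measured from the minimum at the reactant end of the path. The step carries a 41.3 kcal/mol reaction energy between the minima at the two ends of the path, in electronic energy at ωB97M-V/def2-TZVP//B3LYP-D3(BJ)/def2-SVP in the gas phase. For the climb, the calculation gives a 64.7 kcal/mol barrier above the minimum at the reactant end of the path, in electronic energy at ωB97M-V/def2-TZVP//B3LYP-D3(BJ)/def2-SVP in the gas phase. The blind forecast of 36.0 kcal/mol for the barrier in electronic energy above the minimum at the reactant end of the path at ωB97M-V/def2-TZVP//B3LYP-D3(BJ)/def2-SVP in the gas phase proved 28.7 kcal/mol too low.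

How wide does the ring open? The calculation starts from C9-O5 measuring 1.36 Å at the reactant end of the path and N4-C1 measuring 1.38 Å. The ring then opens to C9-O5 measuring 2.26 Å at the transition state. The forecast of 2.05 Å for C9-O5 proved 0.21 Å too short. The other ring bond opens to N4-C1 measuring 1.80 Å. The forecast of 1.85 Å for N4-C1 proved 0.05 Å too long, which counts as a hit.

Where does the path stand at its top? By bond order is meant the Wiberg bond order in the IAO basis, by charge the IAO charge, at B3LYP-D3(BJ)/def2-SVP. The two breaking bonds show C9-O5 with a bond order of 0.19 at the transition state and N4-C1 with a bond order of 0.47. The bonds that remain in the fragments carry C9-N6 with a bond order of 1.95, C1-O5 with a bond order of 1.62 and N6-N4 with a bond order of 1.43. The charges come in pairs. The ring oxygen starts with a charge of -0.28 e on O5 at the reactant end of the path and reaches a charge of -0.43 e on O5 at the transition state. The ring carbon bearing the cyano group starts with a charge of 0.26 e on C9 at the reactant end of the path and reaches a charge of 0.13 e on C9 at the transition state. Along the path the bonds change in one stage. C9-O5 stands at 82% of its change in bond order at the transition state, and N4-C1 stands at 58% of its change in bond order. On average the two breaking bonds stand at 70% of their change in bond order, with a synchronicity of 0.83 at the transition state. The blind forecast that the transition state would be late holds: the transition state is late.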